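`CO[B:8](OC)[CH2:5][CH:9]=[CH2:3].FC[CH:7]=[O:4]`

Boron B8 in `[CH2:3]=[CH:9][CH2:5][B:8](OC)OC` carries two methoxy groups and an allyl chain, joined through the methylene carbon C5. From C5 the chain runs to C9, a carbon with one hydrogen, and ends in the terminal methylene C3, with the double bond drawn between C9 and C3. In the aldehyde `[O:4]=[CH:7]CF`, C7 carries the oxygen O4 through a double bond, one hydrogen and a fluoromethyl group.

The step drawn here, read from left to right, is an allylboration of an aldehyde.

Which bonds does the drawing ask to change? The product is `[CH2:5]=[CH:9][CH2:3][C@H:7](CF)[O:4][B:8](OC)OC`. Between the two sides, C3-C7 forms, B8-O4 forms and C5-B8 breaks. The allyl double bond moves: C3-C9 drops to a single bond and C9-C5 rises to a double bond. O4-C7 drops to a single bond as well. So two bonds form and one breaks. At the end of the step boron carries the two methoxy groups and O4, while C7 carries O4, the fluoromethyl group and the allyl chain through C3. At the transition state the reacting atoms form a ring of six atoms, B8, O4, C7, C3, C9 and C5, in a chair.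

What might the groups do to the height of the barrier? The forecaster reasoned that the two methoxy groups would blunt the Lewis acidity of boron and raise the barrier. It argued that the fluoromethyl group would make C7 more electrophilic and ease attack by C3. The forecaster concluded that the two effects would pull against each other.

And the course of the bonds? The forecaster reasoned that the allyl fragment would have to be anchored on the carbonyl before boron could release C5, so C3-C7 should change ahead of C5-B8. The forecaster expected a central transition state, with C3-C7 at a partial-bond distance and C5-B8 only somewhat stretched. It reasoned that a single cyclic transition state with no intermediate would give a path in one stage.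

Following the path takes two conventions. Energies are given in electronic energy at B3LYP-D3(BJ)/def2-SVP in the gas phase, unless something else is named, and a barrier is counted from the complex of the two partners. By bond order is meant the Wiberg bond order in the IAO basis, by charge the IAO charge.

Where along the path does the transition state lie? The transition state comes at 40% of the stretch of the path in which the bonds change. The atoms to watch at this spot are the two contacts closing the ring and the bond holding boron to C5: at 40% of the stretch of the path in which the bonds change the electronic energy at B3LYP-D3(BJ)/def2-SVP in the gas phase is 9.4 kcal/mol above the complex of the two partners, with C3-C7 at 2.35 Å (bond order 0.24), B8-O4 at 1.67 Å (0.56), C5-B8 at 1.69 Å (0.75). As for the place of this saddle point, the blind forecast that the transition state would be central does not hold: judged by how far the bond changes have come, the transition state is early.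

How high is that saddle point? The climb to it comes out as a barrier in electronic energy above the complex of the two partners at B3LYP-D3(BJ)/def2-SVP in the gas phase that comes to 9.4 kcal/mol. Beside it stands a barrier in electronic energy above the complex of the two partners at ωB97M-V/def2-TZVP//B3LYP-D3(BJ)/def2-SVP in the gas phase that comes to 12.9 kcal/mol. With regard to the number for the climb, the blind forecast of 14.0 kcal/mol for the barrier in electronic energy above the complex of the two partners at B3LYP-D3(BJ)/def2-SVP in the gas phase came out 4.6 kcal/mol too high.

Do the bonds change together or one after the other? Along the path B8-O4 changes before C5-B8. B8-O4 reaches half of its change at 40% of the stretch of the path in which the bonds change, and C5-B8 reaches half of its change at 62% of that stretch. The blind forecast that the path would run in one stage holds: along the path the bonds change in one stage. Concerning the sequence of the carbon-carbon bond and the bond to boron, the forecast that C3-C7 would change before C5-B8 along the path stays open: the calculation does not settle it.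

What do the same three bonds look like toward the close of the stretch? At 97% of the stretch of the path in which the bonds change the electronic energy at B3LYP-D3(BJ)/def2-SVP in the gas phase is 23.0 kcal/mol below the complex of the two partners, with C3-C7 at 1.56 Å (bond order 0.95), B8-O4 at 1.39 Å (1.05), C5-B8 at 2.36 Å (0.12). At 97% of that stretch the path is not yet at its end: the energy there lies 14.2 kcal/mol above the minimum at the product end of the path. The step has a reaction energy of -37.2 kcal/mol in electronic energy between the minima at the two ends of the path at B3LYP-D3(BJ)/def2-SVP in the gas phase.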